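`C/[CH:7]=[CH:9]\[CH:5]=[O:4].C/[CH:6]=[CH:3]\c1ccco1`

The bonds C7-C3 and O4-C6 have to be made in `C/[CH:7]=[CH:9]\[CH:5]=[O:4].C/[CH:6]=[CH:3]\c1ccco1>>C[C@@H:7]1[CH:9]=[CH:5][O:4][C@@H:6](C)[C@H:3]1c1ccco1`. Nothing is drawn as cut outright. C7-C9 drops to a single bond, C5-O4 drops to a single bond, C3-C6 drops to a single bond, and C9-C5 rises to a double bond. A methyl group stays on C7, another stays on C6, and the furan ring stays on C3. The product ring holds O4, C5, C9, C7, C3 and C6, six atoms as drawn. The transition state is endo, and its reacting atoms form a ring of six atoms. The step drawn here, read from left to right, is a hetero-Diels-Alder reaction of a heterodiene with an alkene.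

A sceptic asks what "the barrier" of this one saddle point refers to. How high is it, in which kind of energy, and counted from which starting point? Terms come first: energies are given in electronic energy at ωB97M-V/def2-TZVP//B3LYP-D3(BJ)/def2-SVP in the gas phase and a barrier is counted from the separated molecules, unless something else is named. On those terms the saddle point carries a barrier of 27.1 kcal/mol above the separated molecules, in electronic energy at ωB97M-V/def2-TZVP//B3LYP-D3(BJ)/def2-SVP in the gas phase.

What has to be added to a bare electronic energy? Zero-point energy is the first item. Next comes a barrier of 28.8 kcal/mol above the separated molecules, in electronic energy with zero-point energy at ωB97M-V/def2-TZVP//B3LYP-D3(BJ)/def2-SVP in the gas phase. Enthalpy is the following item, with a barrier of 27.7 kcal/mol above the separated molecules, in enthalpy at ωB97M-V/def2-TZVP//B3LYP-D3(BJ)/def2-SVP in the gas phase. What does the step to free energy bring? The harmonic count has a barrier of 42.9 kcal/mol above the separated molecules, in free energy (harmonic, 1 atm) at ωB97M-V/def2-TZVP//B3LYP-D3(BJ)/def2-SVP in the gas phase.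

And how are the soft vibrations handled? The treatment of low modes after Grimme places each vibration's entropy between that of a harmonic oscillator and that of a free rotor, and the softer the vibration, the closer it lies to the rotor, while zero-point energy and enthalpy stay harmonic. Under that treatment the saddle point carries a barrier of 43.3 kcal/mol above the separated molecules, in free energy (low modes after Grimme, 1 atm) at ωB97M-V/def2-TZVP//B3LYP-D3(BJ)/def2-SVP in the gas phase.

The standard state is still open. The harmonic count then has a barrier of 41.0 kcal/mol above the separated molecules, in free energy (harmonic, 1 M) at ωB97M-V/def2-TZVP//B3LYP-D3(BJ)/def2-SVP in the gas phase. The count with soft vibrations treated apart has a barrier of 41.4 kcal/mol above the separated molecules, in free energy (low modes after Grimme, 1 M) at ωB97M-V/def2-TZVP//B3LYP-D3(BJ)/def2-SVP in the gas phase.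

Every figure so far starts from the separated molecules. Must the two partners start apart? They can also start from the complex that they form, and the calculation then has a barrier of 32.5 kcal/mol above the complex of the two partners, in electronic energy at ωB97M-V/def2-TZVP//B3LYP-D3(BJ)/def2-SVP in the gas phase. The free-energy count from there appears as a barrier of 35.8 kcal/mol above the complex of the two partners, in free energy (low modes after Grimme, 1 atm) at ωB97M-V/def2-TZVP//B3LYP-D3(BJ)/def2-SVP in the gas phase.

How far apart do the two zeros lie at the level of the geometries? Counted from the complex of the two partners the barrier in electronic energy at B3LYP-D3(BJ)/def2-SVP in the gas phase is 7.5 kcal/mol higher than counted from the separated molecules. Keep basis-set superposition in mind: with a double-zeta basis, partners that sit close use each other's basis functions, so the complex and the saddle point both come out a few kcal/mol too low relative to the separated molecules.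

Where does the step lead? The step has a reaction energy that comes to -18.5 kcal/mol between the minima at the two ends of the path, in electronic energy at B3LYP-D3(BJ)/def2-SVP in the gas phase. The step also shows a reaction energy that comes to -25.1 kcal/mol between the minima at the two ends of the path, in electronic energy at ωB97M-V/def2-TZVP//B3LYP-D3(BJ)/def2-SVP in the gas phase.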